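In `[CH3:9][C:3][Br:4]>>[CH2:9]=[CH:3][Br:4]`, the bond H9-C3 has to be made and the bond H9-C9 has to be broken. As drawn, from left to right, this step is a 1,2-shift of hydrogen in a singlet carbene.

The reactant, `[CH3:9][C:3][Br:4]`, is bromo(methyl)carbene: a neutral open chain of two carbon atoms and one bromine atom, joined as C9, C3 and Br4, with no ring anywhere in the drawing. C9 is the carbon of a methyl group. It carries three hydrogens, of which H9 is the one that moves, and its fourth bond goes to C3. The two unnamed hydrogens on C9 stay bonded to C9 on both sides of the arrow. C3 is the carbene carbon. It is drawn with two bonds, one to C9 and one to Br4, and it carries no hydrogen. The methyl group and Br4 are the two substituents of C3, and the molecule holds no further heteroatom. C9 and C3 are directly bonded, so H9 stands on the atom next to the carbene carbon, and its new partner lies one bond away from its old one.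

One bond forms and one breaks: H9-C3 forms and H9-C9 breaks. The carbon skeleton stays in one piece throughout, and C9-C3 rises to a double bond. C3-Br4 is drawn as a single bond on both sides of the arrow, and Br4 stays on C3.

The product, `[CH2:9]=[CH:3][Br:4]`, is bromoethene. New in it are the carbon-carbon double bond and the bond from C3 to H9: C3 now bears the former H9 and Br4, C9 bears two hydrogens, and each carbon has four bonds, counting the double bond twice.

Counted from the reactant at its lowest located minimum; in this class one molecule passes through the saddle point; all at B3LYP-D3(BJ)/def2-SVP, geometries and harmonic frequencies too, as an ideal gas at 298.15 K and 1 atm. A Gibbs free energy of activation adds to the electronic barrier the changes in zero-point energy, thermal enthalpy and, times minus the temperature, entropy. A correction of -1.1 kcal/mol leads from 12.1 kcal/mol in electronic energy to 11.0 kcal/mol in free energy. 117 reactions counted for the class: a median correction of -1.6 kcal/mol, four in five between -2.6 kcal/mol and -0.8 kcal/mol; here it lies inside that range. Among these reactions a correction of -1.6 kcal/mol brought the electronic barrier to the one in free energy, within a margin of 1.0 kcal/mol, in at least four cases in five. Here: 10.5 kcal/mol with the median correction, 11.0 kcal/mol by the calculation: 0.5 kcal/mol apart, inside the margin.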